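Question: for the addition of `[O-][N+]#CCl` to `C=C(COC)C(=O)OC`, giving `COC[C@]1(C(=O)OC)CC(Cl)=NO1`, how high is the barrier, how long are the two forming bonds at the saddle point, and where on the way from reactants to product does that saddle point lie?

A forecaster was given the drawn structures, the list of bonds that change, the level of theory and the medium. It had no energy, no distance and no bond order from any calculation. With labels on the reacting atoms the step reads `Cl[C:2]#[N+:8][O-:6].COC[C:9](C(=O)OC)=[CH2:4]>>COC[C@@:9]1(C(=O)OC)[O:6][N:8]=[C:2](Cl)[CH2:4]1`. To fix the names, partner A is `[O-:6][N+:8]#[C:2]Cl`, which bears C2, O6 and N8, and partner B is `[CH2:4]=[C:9](COC)C(=O)OC`, which bears C4 and C9. From the drawing alone, C2-C4 forms and O6-C9 forms, and these two new bonds join the three labelled atoms of partner A to the two alkene carbons of partner B. C2 carries the chlorine. C4 is the methylene end of the alkene, and C9 carries both the ester group and the methoxymethyl group. The product is a ring in which C9 has four substituents other than hydrogen.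

The forecaster reasoned that the ester group would polarise the alkene and, mistakenly, that this would leave its methylene end as the nucleophilic carbon, when the ester in fact makes that end the electrophilic one. It thought that the chlorine would make the carbon end of the three-atom unit more electrophilic. The carbon-carbon contact was therefore expected to be the tighter of the two at the saddle point. The forecaster argued that the two groups already on the other alkene carbon would keep the incoming oxygen at a greater distance. For the barrier, the forecaster assumed that the ester carbonyl would stay conjugated with the double bond and would take up developing charge. It reasoned that this help should be offset in part by the substitution at that carbon and by the bending that the three-atom unit would have to undergo. The forecaster pictured both molecules as still largely intact at the saddle point, with long forming bonds, and it concluded that the transition state would come early.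

Now to the computed geometry. The reacting atoms form a ring of five atoms at the saddle point, with the ester carbonyl s-cis to the reacting double bond, and the optimised structure has a single imaginary frequency of 324i cm-1. Its carbon-carbon contact shows a C2-C4 distance of 2.28 Å at the transition state. The forecast of 2.18 Å for C2-C4 was 0.10 Å too short, which counts as a hit. For scale, the same pair of atoms ends at a C2-C4 distance of 1.50 Å at the product end of the path. The carbon-oxygen contact comes out as an O6-C9 distance of 2.50 Å at the transition state. On this distance, the forecast of 2.50 Å for O6-C9 was exactly right, which counts as a hit. In the ring as finally made, the calculation finds an O6-C9 distance of 1.47 Å at the product end of the path.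

The next question is what it costs to reach this geometry. One convention is needed beforehand: what follows is electronic energy with zero-point energy at ωB97M-V/def2-TZVP on geometries from B3LYP-D3(BJ)/def2-SVP in the gas phase wherever nothing else is named, with each barrier counted from the complex of the two partners. Splitting the climb into the two molecules and their contact, the 10.1 kcal/mol of electronic energy to distort partner A, the 4.7 kcal/mol of electronic energy to distort partner B and the electronic interaction energy of -12.6 kcal/mol between them add up to the barrier of 2.2 kcal/mol in electronic energy above the separated molecules at B3LYP-D3(BJ)/def2-SVP in the gas phase. Counted from the complex, the climb is a barrier in electronic energy with zero-point energy above the complex of the two partners at ωB97M-V/def2-TZVP//B3LYP-D3(BJ)/def2-SVP in the gas phase that comes to 11.7 kcal/mol. Regarding the height, the blind forecast of 13.0 kcal/mol for the barrier in electronic energy with zero-point energy above the complex of the two partners at ωB97M-V/def2-TZVP//B3LYP-D3(BJ)/def2-SVP in the gas phase was 1.3 kcal/mol too high, which counts as a hit. Beyond the saddle point the path leads to the ring with a reaction energy in electronic energy with zero-point energy between the minima at the two ends of the path at ωB97M-V/def2-TZVP//B3LYP-D3(BJ)/def2-SVP in the gas phase that comes to -51.4 kcal/mol.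

What remains is the position of the saddle point along the change of the bonds. A second convention applies here: bond orders are Wiberg bond orders in the IAO basis and charges are IAO charges, at B3LYP-D3(BJ)/def2-SVP. By this measure C2-C4 stands at 24% of its change in bond order at the transition state, and O6-C9 stands at 14% of its change in bond order. For the pair as a whole, the two forming bonds have made 19% of their change in bond order on average. The bonds inside the two molecules can be asked the same thing: the alkene shows C4-C9 with a bond order of 1.66, and the three-atom unit shows C2-N8 with a bond order of 2.09 and O6-N8 with a bond order of 1.43. As for the course of these changes, along the path the bonds change in one stage. The blind forecast that the transition state would be early holds: the transition state is early.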